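How high is the barrier of this step, and which of its numbers should I quote?

Start with the drawing: `CC[C:7]#[N+:3][CH2-:8].C[C:5]#[C:2]C=O>>CC[C:7]1=[N:3][CH2:8][C:5](C)=[C:2]1C=O`. An ethyl group sits on C7, and C8 is a bare methylene end with a formal negative charge, while N3 between them bears the formal positive charge. In the other partner a methyl group sits on C5 and the aldehyde group on C2. As drawn, from left to right, this step is a 1,3-dipolar cycloaddition of a nitrile ylide to an alkyne. Two bonds form: C7-C2 and C8-C5. The product as drawn holds a five-membered ring.

Before any number, follow what one might reason from these structures. The forecaster reasoned that the frontier orbitals of the ylide lay high and that the aldehyde lowered the acceptor orbital of the alkyne. The forecaster concluded that such a narrow orbital gap would make for an easy step. The forecaster reasoned that two strong carbon-carbon sigma bonds would be paid for by one alkyne pi bond and the weak pi system of the ylide. It expected the new ring alkene to stay conjugated with the aldehyde, and it judged the step exothermic on that count.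

Now we need a convention: the level is ωB97M-V/def2-TZVP//B3LYP-D3(BJ)/def2-SVP in the gas phase, the energies are given in electronic energy and a barrier is counted from the separated molecules, unless something else is named. On that footing the calculation gives a 2.0 kcal/mol barrier at ωB97M-V/def2-TZVP//B3LYP-D3(BJ)/def2-SVP in the gas phase, in electronic energy, above the separated molecules. The blind forecast of 6.0 kcal/mol for the barrier in electronic energy above the separated molecules at ωB97M-V/def2-TZVP//B3LYP-D3(BJ)/def2-SVP in the gas phase was 4.0 kcal/mol too high.

That is only the first of your numbers, so let us go through the kinds of energy. Zero-point energy is the vibrational energy that a molecule keeps even in its lowest state. Adding this term brings us to a 3.4 kcal/mol barrier at ωB97M-V/def2-TZVP//B3LYP-D3(BJ)/def2-SVP in the gas phase, in electronic energy with zero-point energy, above the separated molecules. Going from electronic energy to electronic energy with zero-point energy at B3LYP-D3(BJ)/def2-SVP in the gas phase raises the barrier, counted from the separated molecules, by 1.4 kcal/mol. Enthalpy comes next, with a 2.8 kcal/mol barrier at ωB97M-V/def2-TZVP//B3LYP-D3(BJ)/def2-SVP in the gas phase, in enthalpy, above the separated molecules. Going from electronic energy to enthalpy at B3LYP-D3(BJ)/def2-SVP in the gas phase moves the barrier, counted from the separated molecules, by 0.8 kcal/mol: the two values count as about the same.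

Free energy is the next stop, and here you will find a 16.4 kcal/mol barrier at ωB97M-V/def2-TZVP//B3LYP-D3(BJ)/def2-SVP in the gas phase, in free energy (harmonic, 1 atm), above the separated molecules. Going from electronic energy to free energy (harmonic, 1 atm) at B3LYP-D3(BJ)/def2-SVP in the gas phase raises the barrier, counted from the separated molecules, by 14.4 kcal/mol. Treating the low modes after Grimme yields a 16.4 kcal/mol barrier at ωB97M-V/def2-TZVP//B3LYP-D3(BJ)/def2-SVP in the gas phase, in free energy (low modes after Grimme, 1 atm), above the separated molecules. The other standard state brings a 14.6 kcal/mol barrier at ωB97M-V/def2-TZVP//B3LYP-D3(BJ)/def2-SVP in the gas phase, in free energy (low modes after Grimme, 1 M), above the separated molecules. Its harmonic counterpart stands at a 14.5 kcal/mol barrier at ωB97M-V/def2-TZVP//B3LYP-D3(BJ)/def2-SVP in the gas phase, in free energy (harmonic, 1 M), above the separated molecules.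

Then ask where the count starts. The two partners also form a complex, and from that minimum you read a 6.8 kcal/mol barrier at ωB97M-V/def2-TZVP//B3LYP-D3(BJ)/def2-SVP in the gas phase, in electronic energy, above the complex of the two partners. The same zero in free energy carries an 8.6 kcal/mol barrier at ωB97M-V/def2-TZVP//B3LYP-D3(BJ)/def2-SVP in the gas phase, in free energy (low modes after Grimme, 1 atm), above the complex of the two partners. Counted from the complex of the two partners the barrier in electronic energy at B3LYP-D3(BJ)/def2-SVP in the gas phase is 7.0 kcal/mol higher than counted from the separated molecules. Keep basis-set superposition in mind: with a double-zeta basis, partners that sit close use each other's basis functions, so the complex and the saddle point both come out a few kcal/mol too low relative to the separated molecules.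

Last, look at where the step leads. The path ends with a -94.8 kcal/mol reaction energy at ωB97M-V/def2-TZVP//B3LYP-D3(BJ)/def2-SVP in the gas phase, in electronic energy, between the minima at the two ends of the path. A second level returns a -89.3 kcal/mol reaction energy at B3LYP-D3(BJ)/def2-SVP in the gas phase, in electronic energy, between the minima at the two ends of the path. The calculation also records a -99.6 kcal/mol reaction energy at ωB97M-V/def2-TZVP//B3LYP-D3(BJ)/def2-SVP in the gas phase, in electronic energy, between the separate, relaxed molecules of the two sides. The blind forecast of -75.0 kcal/mol for the reaction energy in electronic energy between the separate, relaxed molecules of the two sides at ωB97M-V/def2-TZVP//B3LYP-D3(BJ)/def2-SVP in the gas phase was 24.6 kcal/mol too high.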